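`FC(F)(F)[C:4]([CH:1]=[CH2:5])=[CH2:6].COC(=O)[CH:8]=[CH2:7]`

Six atoms form the ring in which everything changes: C5, C1, C4 and C6 of the diene `C=CC(=C)C(F)(F)F`, and C7 and C8 of the acrylate `C=CC(=O)OC`. With labels the step is `FC(F)(F)[C:4]([CH:1]=[CH2:5])=[CH2:6].COC(=O)[CH:8]=[CH2:7]>>COC(=O)[C@H:8]1[CH2:6][C:4](C(F)(F)F)=[CH:1][CH2:5][CH2:7]1`. The trifluoromethyl group stands on C4, the ester group on C8. Reading the drawn structures, two bonds form: C5-C7 closes at one end of the diene and C6-C8 closes at the other. C5-C1, C4-C6 and C7-C8 each drop to a single bond, and C1-C4 rises to a double bond. The product `COC(=O)[C@@H]1CCC=C(C(F)(F)F)C1` is a six-membered carbocycle. The saddle point found has the diene s-cis and the approach exo.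

What has to be known next? How high is the saddle point, and what exactly does that height refer to? A height means nothing until its conventions are fixed. Here they are: what follows is electronic energy at ωB97M-V/def2-TZVP on geometries from B3LYP-D3(BJ)/def2-SVP in the gas phase wherever nothing else is named, with each barrier counted from the separated molecules. Under these conventions the calculation finds a barrier of 14.9 kcal/mol in electronic energy above the separated molecules at ωB97M-V/def2-TZVP//B3LYP-D3(BJ)/def2-SVP in the gas phase.

Is that the only number this saddle point can carry? The geometries can be kept as they are and the energy taken again by other methods. Side by side, the barrier in electronic energy above the separated molecules in the gas phase, always with the saddle point and the minima on both sides as optimised at B3LYP-D3(BJ)/def2-SVP, comes to 8.5 kcal/mol at B3LYP-D3(BJ)/def2-SVP, 11.9 kcal/mol at B3LYP-D3(BJ)/def2-TZVP, 14.2 kcal/mol at M06-2X/def2-TZVP, 8.9 kcal/mol at PBE0-D3(BJ)/def2-TZVP and 14.9 kcal/mol at ωB97M-V/def2-TZVP.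

How does each stand against the method that produced the geometries? For the same functional with the other basis, set against B3LYP-D3(BJ)/def2-SVP, B3LYP-D3(BJ)/def2-TZVP//B3LYP-D3(BJ)/def2-SVP raises the barrier, counted from the separated molecules, by 3.3 kcal/mol, both in electronic energy in the gas phase. Turning to another functional, set against B3LYP-D3(BJ)/def2-SVP, M06-2X/def2-TZVP//B3LYP-D3(BJ)/def2-SVP raises the barrier, counted from the separated molecules, by 5.7 kcal/mol, both in electronic energy in the gas phase. For the third, set against B3LYP-D3(BJ)/def2-SVP, PBE0-D3(BJ)/def2-TZVP//B3LYP-D3(BJ)/def2-SVP moves the barrier, counted from the separated molecules, by 0.4 kcal/mol, which counts as about the same, both in electronic energy in the gas phase.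

All of these numbers belong to one saddle point and one pair of starting molecules; what differs is named in each of them.

What does a surrounding medium do to the height? Two continuum models were tried. For the first, going from the gas phase to a conductor-like polarizable continuum model of toluene at B3LYP-D3(BJ)/def2-SVP, in electronic energy, moves the barrier, counted from the separated molecules, by 0.4 kcal/mol, which counts as about the same. For the second, going from the gas phase to a conductor-like polarizable continuum model of acetonitrile at B3LYP-D3(BJ)/def2-SVP, in electronic energy, moves the barrier, counted from the separated molecules, by 0.8 kcal/mol, which counts as about the same.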